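Look at the two molecules before anything else. In `Cl[C:9]#[N+:3][O-:1]` the carbon C9 carries a chlorine and is triply bonded to N3, which bears a formal positive charge; O1, at the other end, bears the negative one. In `C[C:6](C)=[CH:8]c1ccccc1` the double bond C8-C6 has two methyl groups on C6, while C8 holds a phenyl ring and one hydrogen.

What has to happen to reach `C[C:6]1(C)[O:1][N:3]=[C:9](Cl)[C@@H:8]1c1ccccc1`? Read it off the drawing. C9-C8 forms and O1-C6 forms, so a ring closes. The C9-N3 triple bond drops to a double bond, and C8-C6 drops to a single bond. You can see where the groups end up: the oxygen sits on the carbon with the two methyl groups, and the chlorine-bearing carbon sits next to the one with the phenyl ring. At the saddle point the reacting atoms form a ring of five atoms.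

Now you need an energy, and an energy needs a convention. Here it is: the level is B3LYP-D3(BJ)/def2-SVP in the gas phase and the energies are given in electronic energy, unless something else is named; a barrier is counted from the separated molecules. The saddle point and the minima on both sides were optimised at this level, and every other level that comes up is a single point on those geometries.

How high is the climb at the geometry's own level? The calculation finds a barrier of 3.1 kcal/mol in electronic energy above the separated molecules at B3LYP-D3(BJ)/def2-SVP in the gas phase. And where does the step end? The product lies at a reaction energy of -55.3 kcal/mol in electronic energy between the separate, relaxed molecules of the two sides at B3LYP-D3(BJ)/def2-SVP in the gas phase.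

What do the other levels say of the same saddle point? Take them one by one. With the same basis set you get a barrier of 4.1 kcal/mol in electronic energy above the separated molecules at PBE0-D3(BJ)/def2-SVP//B3LYP-D3(BJ)/def2-SVP in the gas phase, and beside it a reaction energy of -61.4 kcal/mol in electronic energy between the separate, relaxed molecules of the two sides at PBE0-D3(BJ)/def2-SVP//B3LYP-D3(BJ)/def2-SVP in the gas phase.

Next in the row comes a barrier of 7.4 kcal/mol in electronic energy above the separated molecules at M06-2X/6-31G(d)//B3LYP-D3(BJ)/def2-SVP in the gas phase. How does that stand against the starting number? Set against B3LYP-D3(BJ)/def2-SVP, M06-2X/6-31G(d)//B3LYP-D3(BJ)/def2-SVP raises the barrier, counted from the separated molecules, by 4.3 kcal/mol, both in electronic energy in the gas phase. For the whole step this level yields a reaction energy of -66.8 kcal/mol in electronic energy between the separate, relaxed molecules of the two sides at M06-2X/6-31G(d)//B3LYP-D3(BJ)/def2-SVP in the gas phase.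

One level remains, and its single points lead to a barrier of 7.4 kcal/mol in electronic energy above the separated molecules at ωB97X-D/6-311+G(d,p)//B3LYP-D3(BJ)/def2-SVP in the gas phase. Its answer for the two sides is a reaction energy of -62.1 kcal/mol in electronic energy between the separate, relaxed molecules of the two sides at ωB97X-D/6-311+G(d,p)//B3LYP-D3(BJ)/def2-SVP in the gas phase. And the shift? Set against B3LYP-D3(BJ)/def2-SVP, ωB97X-D/6-311+G(d,p)//B3LYP-D3(BJ)/def2-SVP raises the barrier, counted from the separated molecules, by 4.3 kcal/mol, both in electronic energy in the gas phase.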